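`CC[C@@H]1[C@@H]([N+](=O)[O-])[C@H:6]2[CH:3]=[N:9][C@:7]1(C)[N:2]=[N:1]2`

Which bonds have to be made and broken, among C7, N2, N1 and C6, in `CC[C@@H]1[C@@H]([N+](=O)[O-])[C@H:6]2[CH:3]=[N:9][C@:7]1(C)[N:2]=[N:1]2>>CC[C@@H]1[C@@H]([N+](=O)[O-])[CH:6]=[CH:3][N:9]=[C:7]1C.[N:1]#[N:2]`?

The step drawn here, read from left to right, is a retro-Diels-Alder loss of dinitrogen from the bicyclic adduct of an azine and an alkene.

Two bonds break, C7-N2 and N1-C6. Atoms that were apart stay apart.

What is the left side? The reactant `CC[C@@H]1[C@@H]([N+](=O)[O-])[C@H:6]2[CH:3]=[N:9][C@:7]1(C)[N:2]=[N:1]2` is one bicyclic molecule with C6 and C7 as bridgeheads. Three bridges of two atoms link them: N1 and N2, joined by a double bond; C3 and N9, also joined by a double bond; and two saturated ring carbons.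

What is the right side? There are two molecules. Dinitrogen `[N:1]#[N:2]` holds N2 and N1, and N2-N1 rises to a triple bond. The other product `CC[C@H]1C(C)=NC=C[C@@H]1[N+](=O)[O-]` is a single six-membered ring with one ring nitrogen.

Which bonds inside that ring change? C6-C3 rises to a double bond, C7-N9 rises to a double bond, and C3-N9 drops to a single bond.

What sits at the reacting atoms? C7 carries a methyl group and is bonded to the ring carbon bearing the ethyl group. C6 carries a hydrogen and is bonded to the ring carbon bearing the nitro group. C3 carries a hydrogen.

The energies are electronic, in the gas phase; reaction energies are differences between the separate, relaxed molecules of the two sides; both levels are run on one set of geometries, from B3LYP-D3(BJ)/def2-SVP.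

For this step the calculation gives a reaction energy of -33.4 kcal/mol at B3LYP-D3(BJ)/def2-SVP and of -36.7 kcal/mol at ωB97M-V/def2-TZVP, a shift of -3.3 kcal/mol.

Over 538 counted steps of this class, the median shift is -3.1 kcal/mol and eight of ten fall between -3.6 kcal/mol and -2.4 kcal/mol; this step is among those counted and lies inside that span.

Given a further step of the class, take 3.1 kcal/mol off the value at B3LYP-D3(BJ)/def2-SVP, and the result estimates that step's reaction energy at ωB97M-V/def2-TZVP, give or take 0.7 kcal/mol, that span's farthest reach from its median; such a margin covers the move from one level to the other and says nothing of the error left at the second.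

This step by the rule: -33.4 kcal/mol less 3.1 kcal/mol comes to -36.5 kcal/mol; at ωB97M-V/def2-TZVP the calculation gives -36.7 kcal/mol; the two values lie 0.2 kcal/mol apart, inside the margin.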